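Which bonds have to be made and broken in the step `O=[N+]([O-])[C:2]1=[CH:4][CH2:10][S:7](=O)(=O)[CH2:5][CH:3]=[CH:6]1>>O=[N+]([O-])/[C:2]([CH:4]=[CH2:10])=[CH:6]/[CH:3]=[CH2:5].O=[S:7]=O`, and what stands on each side of it?

The step drawn here, read from left to right, is a cheletropic loss of sulfur dioxide from a 2,7-dihydrothiepine 1,1-dioxide to a hexa-1,3,5-triene whose middle double bond is cis along the chain.

C10-S7 and C5-S7 break, and S7 departs with its two oxygen atoms as the second product, sulfur dioxide. No pair of atoms is joined on the product side that was unjoined in the reactant; the change among the carbon atoms lies in the bond types. The reactant is a seven-membered ring of six carbon atoms and one sulfur atom. In it, C10 and C5 are methylene carbons, each bonded to S7, C2 carries the nitro group, and C4, C6 and C3 each carry one hydrogen. C2-C4 and C3-C6 are the ring's two carbon-carbon double bonds, and C2-C6 is the single bond between them. On the product side the ring is gone, and an open chain of six carbon atoms runs C10, C4, C2, C6, C3, C5. C10-C4 rises to a double bond, and so do C3-C5 and C2-C6. C2-C4 drops to a single bond, and so does C3-C6. C10 and C5 are the methylene ends of the chain, and the nitro group on C2 stands at the middle double bond, with C6 as its other carbon.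

Both levels are run on one set of geometries, from B3LYP-D3(BJ)/def2-SVP; the energies are electronic, in the gas phase; by reaction energy is meant the difference between the separate, relaxed molecules of the two sides. This step's reaction energy reads 12.0 kcal/mol at B3LYP-D3(BJ)/def2-SVP and 21.0 kcal/mol at ωB97M-V/def2-TZVP, a shift of +9.0 kcal/mol. In this class, with 137 steps counted, the shift has a median of +7.2 kcal/mol, eight of ten from +5.3 kcal/mol to +8.6 kcal/mol; among those counted, this step lies over that span. For a further step of this class, the estimate of the reaction energy at ωB97M-V/def2-TZVP is the value at B3LYP-D3(BJ)/def2-SVP plus 7.2 kcal/mol, allowing 1.9 kcal/mol (how far that span reaches from its median); what the margin covers is the shift's spread among the counted steps, not the error of either level. Worked on this step, 12.0 kcal/mol plus 7.2 kcal/mol makes 19.2 kcal/mol, against 21.0 kcal/mol at ωB97M-V/def2-TZVP, a gap of 1.8 kcal/mol, inside the margin; the rule aside, 9.0 kcal/mol separates the value at B3LYP-D3(BJ)/def2-SVP from the value at ωB97M-V/def2-TZVP; since the margin is the span's longer side, a step beyond the end nearer the median can still lie inside it.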